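The step as drawn runs `Br[C:1]([CH:5]=[CH2:3])=[CH2:7].C/[N:4]=[CH:6]/c1cc(F)cc(F)c1>>C[N:4]1[CH2:3][CH:5]=[C:1](Br)[CH2:7][C@H:6]1c1cc(F)cc(F)c1`. Bromine sits on C1, which is joined to the methylene end C7 and to C5. C5 carries only a hydrogen and leads to the other methylene end, C3. The imine has a methyl group on N4 and a difluorophenyl ring on C6. C7-C6 and C3-N4 form and close a ring of six atoms. C1-C5 rises to a double bond, and C7-C1, C5-C3 and C6-N4 each drop to a single bond.

As drawn, from left to right, this step is a hetero-Diels-Alder reaction of a diene with a heterodienophile.

From these structures the forecaster reasoned that the imine was a neutral partner with no strong activating group on C6. It thought the difluorophenyl ring would withdraw only moderately. It judged the gap to the diene to be large. The forecaster expected the bromine on C1 to matter only mildly. For the overall energy change, the forecaster reasoned that turning pi bonds into sigma bonds should pay strongly. It expected weaker carbon-nitrogen bonds and eclipsing in the new ring to give some of that back.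

The setting, unless another is named: electronic energy, ωB97M-V/def2-TZVP//B3LYP-D3(BJ)/def2-SVP, the gas phase, with a barrier measured from the separated molecules. The path computed for this step runs through the endo saddle point, though the exo one is lower in energy.

The calculation finds a 22.7 kcal/mol barrier at ωB97M-V/def2-TZVP//B3LYP-D3(BJ)/def2-SVP in the gas phase, in electronic energy, above the separated molecules. The blind forecast of 26.0 kcal/mol for the barrier in electronic energy above the separated molecules at ωB97M-V/def2-TZVP//B3LYP-D3(BJ)/def2-SVP in the gas phase turned out 3.3 kcal/mol too high.

Now the other kinds of energy, taken in turn. Zero-point motion comes in with a 24.3 kcal/mol barrier at ωB97M-V/def2-TZVP//B3LYP-D3(BJ)/def2-SVP in the gas phase, in electronic energy with zero-point energy, above the separated molecules. Enthalpy comes next, with a 23.6 kcal/mol barrier at ωB97M-V/def2-TZVP//B3LYP-D3(BJ)/def2-SVP in the gas phase, in enthalpy, above the separated molecules.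

The free energy of activation is the gap in free energy between the saddle point and the starting molecules, the quantity that governs the rate of the step.

Here the saddle point stands at a 38.2 kcal/mol barrier at ωB97M-V/def2-TZVP//B3LYP-D3(BJ)/def2-SVP in the gas phase, in free energy (harmonic, 1 atm), above the separated molecules. Treating the low modes separately brings a 39.2 kcal/mol barrier at ωB97M-V/def2-TZVP//B3LYP-D3(BJ)/def2-SVP in the gas phase, in free energy (low modes after Grimme, 1 atm), above the separated molecules. A change of standard state gives a 36.3 kcal/mol barrier at ωB97M-V/def2-TZVP//B3LYP-D3(BJ)/def2-SVP in the gas phase, in free energy (harmonic, 1 M), above the separated molecules. With both changes, the step carries a 37.3 kcal/mol barrier at ωB97M-V/def2-TZVP//B3LYP-D3(BJ)/def2-SVP in the gas phase, in free energy (low modes after Grimme, 1 M), above the separated molecules.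

The count can also open from the complex that the two molecules form on meeting. From there the climb is a 25.3 kcal/mol barrier at ωB97M-V/def2-TZVP//B3LYP-D3(BJ)/def2-SVP in the gas phase, in electronic energy, above the complex of the two partners. The same start gives a 28.6 kcal/mol barrier at ωB97M-V/def2-TZVP//B3LYP-D3(BJ)/def2-SVP in the gas phase, in free energy (low modes after Grimme, 1 atm), above the complex of the two partners.

Last comes where the step leads. The path closes on a -23.3 kcal/mol reaction energy at B3LYP-D3(BJ)/def2-SVP in the gas phase, in electronic energy, between the minima at the two ends of the path. The step also carries a -25.5 kcal/mol reaction energy at ωB97M-V/def2-TZVP//B3LYP-D3(BJ)/def2-SVP in the gas phase, in electronic energy, between the minima at the two ends of the path. The two sides show a -33.9 kcal/mol reaction energy at ωB97M-V/def2-TZVP//B3LYP-D3(BJ)/def2-SVP in the gas phase, in electronic energy, between the separate, relaxed molecules of the two sides. The blind forecast of -30.0 kcal/mol for the reaction energy in electronic energy between the separate, relaxed molecules of the two sides at ωB97M-V/def2-TZVP//B3LYP-D3(BJ)/def2-SVP in the gas phase turned out 3.9 kcal/mol too high.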